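Across `O=C1CC[N+:1](=[CH2:2])[N-:9]1.C1C[C:8](=[O:6])CCO1>>O=C1CC[N:1]2[CH2:2][C:8]3(CCOCC3)[O:6][N:9]12` we have two bonds to make, C2-C8 and N9-O6. Nothing in the drawing is cut outright. In the ring partner C2-N1 drops to a single bond, and in the carbonyl group C8-O6 drops to a single bond.

Let us take the partners one at a time. In `[CH2:2]=[N+:1]1CCC(=O)[N-:9]1` a five-membered ring holds N1 and N9 side by side. N1 carries the formal positive charge and the double bond out to the methylene end, C2, while N9 carries the formal negative charge and is bonded to the ring's own carbonyl carbon. In `[O:6]=[C:8]1CCOCC1` a six-membered ring holds an ether oxygen, and across the ring from it stands C8, with O6 as its carbonyl oxygen. Now we join C2 to C8 and N9 to O6 on the board. The product `O=C1CC[N:1]2[CH2:2][C:8]3(CCOCC3)[O:6][N:9]12` has a new five-membered ring of N1, C2, C8, O6 and N9, the formal charges are gone, and C8 belongs to two rings.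

As drawn, from left to right, this step is a 1,3-dipolar cycloaddition of an azomethine imine to a carbonyl group. This way round is one of two ways in which these two partners could add; calculation alone does not settle which way such partners take in an experiment.

We have two questions on the board. How high is the barrier of this step? And how far does that number differ from level to level? The saddle point and the minima on both sides are optimised at B3LYP-D3(BJ)/def2-SVP, and each other level is a single point on those structures. From here on, the level is B3LYP-D3(BJ)/def2-SVP in the gas phase, the energies are given in electronic energy and a barrier is counted from the separated molecules, unless something else is named. For the geometry's own level, the calculation gives a 19.0 kcal/mol barrier at B3LYP-D3(BJ)/def2-SVP in the gas phase, in electronic energy, above the separated molecules.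

Now the other levels, one name at a time. A new basis set on the method we started with brings a 24.8 kcal/mol barrier at B3LYP-D3(BJ)/def2-TZVP//B3LYP-D3(BJ)/def2-SVP in the gas phase, in electronic energy, above the separated molecules. We turn to a second method, which we have with two basis sets, and there we find a 20.1 kcal/mol barrier at M06-2X/6-31G(d)//B3LYP-D3(BJ)/def2-SVP in the gas phase, in electronic energy, above the separated molecules. Its other basis set brings a 23.3 kcal/mol barrier at M06-2X/6-311+G(d,p)//B3LYP-D3(BJ)/def2-SVP in the gas phase, in electronic energy, above the separated molecules. The last name on the board carries a 16.8 kcal/mol barrier at PBE0-D3(BJ)/def2-SVP//B3LYP-D3(BJ)/def2-SVP in the gas phase, in electronic energy, above the separated molecules.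

Now the two sides of the step, in the same order of levels. We begin with a 13.4 kcal/mol reaction energy at B3LYP-D3(BJ)/def2-SVP in the gas phase, in electronic energy, between the separate, relaxed molecules of the two sides. Next on the board stands a 20.4 kcal/mol reaction energy at B3LYP-D3(BJ)/def2-TZVP//B3LYP-D3(BJ)/def2-SVP in the gas phase, in electronic energy, between the separate, relaxed molecules of the two sides. The second method has a 4.2 kcal/mol reaction energy at M06-2X/6-31G(d)//B3LYP-D3(BJ)/def2-SVP in the gas phase, in electronic energy, between the separate, relaxed molecules of the two sides. With its other basis set we write down a 9.6 kcal/mol reaction energy at M06-2X/6-311+G(d,p)//B3LYP-D3(BJ)/def2-SVP in the gas phase, in electronic energy, between the separate, relaxed molecules of the two sides. The last entry is a 6.9 kcal/mol reaction energy at PBE0-D3(BJ)/def2-SVP//B3LYP-D3(BJ)/def2-SVP in the gas phase, in electronic energy, between the separate, relaxed molecules of the two sides.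

Back to the barriers, each one now set against the level of the geometry. Taking the new basis set on our starting method, with B3LYP-D3(BJ)/def2-SVP as the reference, B3LYP-D3(BJ)/def2-TZVP//B3LYP-D3(BJ)/def2-SVP gives a barrier, counted from the separated molecules, that is 5.8 kcal/mol higher, in electronic energy in the gas phase. For the second method, with B3LYP-D3(BJ)/def2-SVP as the reference, M06-2X/6-31G(d)//B3LYP-D3(BJ)/def2-SVP gives a barrier, counted from the separated molecules, that is 1.1 kcal/mol higher, in electronic energy in the gas phase. With that method's other basis set, with B3LYP-D3(BJ)/def2-SVP as the reference, M06-2X/6-311+G(d,p)//B3LYP-D3(BJ)/def2-SVP gives a barrier, counted from the separated molecules, that is 4.3 kcal/mol higher, in electronic energy in the gas phase. And for the last name on the board, with B3LYP-D3(BJ)/def2-SVP as the reference, PBE0-D3(BJ)/def2-SVP//B3LYP-D3(BJ)/def2-SVP gives a barrier, counted from the separated molecules, that is 2.2 kcal/mol lower, in electronic energy in the gas phase.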